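`C/[CH:9]=[CH:1]/[CH:4]=[CH:2]/Cl.FC(F)[CH:3]=[O:7]`

Look at the ring of six reacting atoms at the saddle point: C9, C1, C4, C2, C3 and O7. Which molecules bring these atoms? Here is the step as drawn: `C/[CH:9]=[CH:1]/[CH:4]=[CH:2]/Cl.FC(F)[CH:3]=[O:7]>>C[C@@H:9]1[CH:1]=[CH:4][C@H:2](Cl)[C@H:3](C(F)F)[O:7]1`. The step drawn here, read from left to right, is a hetero-Diels-Alder reaction of a diene with a heterodienophile.

Read the left side with me. In the chain, C9 carries the methyl group and C2 carries the chlorine. In the partner, C3 carries the difluoromethyl group and is double-bonded to O7. What has to change on the way to the right side? C2-C3 forms, and C9-O7 forms. C3-O7 drops to a single bond. C1-C9 drops to a single bond, C2-C4 drops to a single bond, and C4-C1 rises to a double bond. The saddle point has the endo shape, with the difluoromethyl group as the reference group.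

Where was this saddle point found? It and the minima on both sides were optimised at B3LYP-D3(BJ)/def2-SVP, and every other level you meet today is a single point on those geometries. What is open? How high is the barrier, what is the reaction energy, and how far do those numbers differ from level to level?

Here the level is B3LYP-D3(BJ)/def2-SVP in the gas phase, energies are told in electronic energy and a barrier is measured from the separated molecules, save where something else is named. We start with a 12.7 kcal/mol barrier in electronic energy above the separated molecules at B3LYP-D3(BJ)/def2-SVP in the gas phase. Beside it stands a reaction energy that comes to -33.8 kcal/mol in electronic energy between the separate, relaxed molecules of the two sides at B3LYP-D3(BJ)/def2-SVP in the gas phase. Keep the barrier in mind: each shift you meet from here on starts from it.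

What does PBE0-D3(BJ)/def2-TZVP give? On those same geometries you get a 15.8 kcal/mol barrier in electronic energy above the separated molecules at PBE0-D3(BJ)/def2-TZVP//B3LYP-D3(BJ)/def2-SVP in the gas phase. Next comes a reaction energy that comes to -35.1 kcal/mol in electronic energy between the separate, relaxed molecules of the two sides at PBE0-D3(BJ)/def2-TZVP//B3LYP-D3(BJ)/def2-SVP in the gas phase. In electronic energy in the gas phase, the change from B3LYP-D3(BJ)/def2-SVP to PBE0-D3(BJ)/def2-TZVP//B3LYP-D3(BJ)/def2-SVP raises the barrier, counted from the separated molecules, by 3.1 kcal/mol.

And M06-2X/def2-TZVP? Here you read a 19.5 kcal/mol barrier in electronic energy above the separated molecules at M06-2X/def2-TZVP//B3LYP-D3(BJ)/def2-SVP in the gas phase. The two sides of the step are separated by a reaction energy that comes to -34.5 kcal/mol in electronic energy between the separate, relaxed molecules of the two sides at M06-2X/def2-TZVP//B3LYP-D3(BJ)/def2-SVP in the gas phase. In electronic energy in the gas phase, the change from B3LYP-D3(BJ)/def2-SVP to M06-2X/def2-TZVP//B3LYP-D3(BJ)/def2-SVP raises the barrier, counted from the separated molecules, by 6.8 kcal/mol.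

Now take ωB97M-V/def2-TZVP. The saddle point carries a 19.2 kcal/mol barrier in electronic energy above the separated molecules at ωB97M-V/def2-TZVP//B3LYP-D3(BJ)/def2-SVP in the gas phase. For the two ends of the step, you have a reaction energy that comes to -34.5 kcal/mol in electronic energy between the separate, relaxed molecules of the two sides at ωB97M-V/def2-TZVP//B3LYP-D3(BJ)/def2-SVP in the gas phase. In electronic energy in the gas phase, the change from B3LYP-D3(BJ)/def2-SVP to ωB97M-V/def2-TZVP//B3LYP-D3(BJ)/def2-SVP raises the barrier, counted from the separated molecules, by 6.5 kcal/mol.

What remains? We still have ωB97X-D/6-311+G(d,p), with its own basis set. On the same geometries you find a 19.4 kcal/mol barrier in electronic energy above the separated molecules at ωB97X-D/6-311+G(d,p)//B3LYP-D3(BJ)/def2-SVP in the gas phase. Write down beside it a reaction energy that comes to -33.3 kcal/mol in electronic energy between the separate, relaxed molecules of the two sides at ωB97X-D/6-311+G(d,p)//B3LYP-D3(BJ)/def2-SVP in the gas phase. In electronic energy in the gas phase, the change from B3LYP-D3(BJ)/def2-SVP to ωB97X-D/6-311+G(d,p)//B3LYP-D3(BJ)/def2-SVP raises the barrier, counted from the separated molecules, by 6.7 kcal/mol.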